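What the forecaster could see was a pair of drawn structures, the list of bonds that change, and the name of the method; what it could not see was any energy, any distance or any bond order from the calculation. The reactant `[H]/N=C(/N[CH3:8])[C:4]#[N:9]` carries a methylamino group and a cyano group on the same amidine carbon. The product `[H]/N=C1/N[CH2:8]/[C:4]1=[N:9]\[H]` is a ring of four atoms bearing two exocyclic imine groups. Between the two drawings, C8-C4 forms and closes the ring, N9-H8 forms, and C8-H8 breaks, while the cyano group of the reactant is drawn as an imine in the product. The whole change reads `[H]/N=C(/N[CH3:8])[C:4]#[N:9]>>[H]/N=C1/N[CH2:8]/[C:4]1=[N:9]\[H]`.

From these drawings the forecaster reasoned that nothing would help the process along. It thought the methyl hydrogen to be unactivated, and it expected the passage from a nitrile to an imine to cost energy. The forecaster argued that a hydrogen handed from carbon to nitrogen across so few atoms would have to travel through a sharply bent arrangement, and that the linear cyano group would have to bend before nitrogen could accept it. The forecaster judged that donation from the neighbouring amidine nitrogen would not be enough to make C8 a nucleophile. A barrier above ordinary pericyclic values was therefore expected. The forecaster assumed the step to be strongly endothermic and ring-building, and it concluded that the transition state should be product-like. The carbon-carbon contact was expected to be already fairly short, and the hydrogen was expected to stand close to nitrogen. The position along the path was guessed as late.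

The geometry of the saddle point comes before any energy. The reacting atoms C8, H8, N9 and C4 form a ring of four atoms there. For the ring-closing contact the optimised structure has C8-C4 measuring 2.08 Å at the transition state, to be set beside C8-C4 measuring 1.55 Å at the product end of the path. On this distance, the blind forecast of 2.05 Å for C8-C4 at the transition state is 0.03 Å shorter than the calculated value and counts as a hit. The migrating hydrogen is found with N9-H8 measuring 1.33 Å, and the finished bond has N9-H8 measuring 1.03 Å at the product end of the path. The blind forecast of 1.35 Å for N9-H8 at the transition state is 0.02 Å longer than the calculated value and counts as a hit. The bond that gives up the hydrogen starts with C8-H8 measuring 1.10 Å at the reactant end of the path and the saddle point shows C8-H8 measuring 1.83 Å at the transition state.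

Distances say where the atoms are; how much bonding remains between them is a separate question, and it needs a convention: charges are IAO charges and bond orders are Wiberg bond orders in the IAO basis, at B3LYP-D3(BJ)/def2-SVP. The computed values at the saddle point include a bond order of 0.12 for C8-H8 at the transition state and a bond order of 2.17 for C4-N9. For the two new bonds, the bond order of C8-C4 at the transition state, 0.31, and that of N9-H8, 0.29, are about the same. Expressed as progress, C8-H8 has covered 88% of the way to its product bond order at the transition state, whereas C8-C4 has covered 33% of the way to its product bond order. For the remaining bond, N9-H8 has covered 32% of the way to its product bond order. The hydrogen in flight carries 0.16 e on H8 at the reactant end of the path and 0.38 e on H8 at the transition state. Over the whole set, on average the three forming and breaking bonds stand at 51% of their change in bond order. Concerning the place of the saddle point on the path, the blind forecast that the transition state would be late does not hold: the transition state is central.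

The height of the climb remains. The convention for energies is this: unless something else is named, an energy here is an electronic energy at ωB97M-V/def2-TZVP on geometries from B3LYP-D3(BJ)/def2-SVP in the gas phase, and a barrier is counted from the minimum at the reactant end of the path. The two minima are separated by a 14.9 kcal/mol reaction energy in electronic energy between the minima at the two ends of the path at ωB97M-V/def2-TZVP//B3LYP-D3(BJ)/def2-SVP in the gas phase. In the calculation the step has a barrier in electronic energy above the minimum at the reactant end of the path at ωB97M-V/def2-TZVP//B3LYP-D3(BJ)/def2-SVP in the gas phase that comes to 98.7 kcal/mol. Against that figure, the blind forecast of 80.0 kcal/mol for the barrier in electronic energy above the minimum at the reactant end of the path at ωB97M-V/def2-TZVP//B3LYP-D3(BJ)/def2-SVP in the gas phase lies 18.7 kcal/mol under the calculated value.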